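Here is what the forecaster saw on the page: `C[C@@H](CCC1=C(C(=O)c2c(C1=O)cccc2)C)[C:1]([O-:2])=O.[CH3:6][Cl:4]>>C([C@H](C)[C:1]([O:2][CH3:6])=O)CC1C(c2c(cccc2)C(C=1C)=O)=O.[Cl-:4]`.

The step is a displacement of halide from an alkyl halide by a carboxylate.

The forecaster thought straight away of a single step, with O2 attacking C6 opposite Cl4.

I read the drawing for myself. The substrate carries its negative charge on the carboxylate at C1, through O2. The chloromethane is neutral. O2-C6 forms. C6-Cl4 breaks. Cl4 leaves as chloride. I keep my eye on those two bonds.

Now I go through the forecaster's reasoning on the height of the step. The forecaster reasoned that a negative ion meets a neutral polar molecule here. It expected the pair to fall into an attractive well ahead of the climb. The net barrier should be much smaller than that climb. The forecaster judged a carboxylate a weak nucleophile next to an alkoxide or hydroxide. The forecaster reasoned that the charge must gather on one oxygen. It expected the transition state to stay above the separated molecules. The forecaster judged that the distant ring and the methyl branch would add little. The forecaster concluded that the barrier would be positive but moderate.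

Next I take its reasoning on the geometry. The forecaster expected a moderately exothermic step because an ester bond forms and chloride is a stable anion. The transition state should sit somewhat early but fairly central. C6-Cl4 should be stretched beyond its length in the chloromethane. O2-C6 should stay well longer than a normal ester single bond.

I turn to the calculation.

Behind both geometries and energies stands OrbMol v2, which is a neural network potential.

For the energies, gas-phase electronic energy is meant, counted from the separated molecules, where nothing else is named.

How high is the step? The calculation arrives at a barrier that comes to 2.9 kcal/mol. The barrier is that of one starting conformer.

The blind forecast of 6.0 kcal/mol for the barrier lies 3.1 kcal/mol over the calculated value.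

I move on to the bonds. Here Wiberg bond orders and charges were taken from GFN2-xTB.

The two bonds that change carry a bond order of 0.36 for O2-C6 at the transition state and a bond order of 0.51 for C6-Cl4.

I also check the neighbouring bond at the attacking oxygen, which has a bond order of 1.39 for C1-O2.

Now the lengths, one bond at a time. I begin with the forming bond, and the ester gives me the reference: the computed structures have O2-C6 measuring 1.46 Å at the product end of the path, against an O2-C6 distance of 2.01 Å in the transition state.

The forecast of 2.00 Å for O2-C6 is 0.01 Å shorter than the calculated value.

The breaking bond is my last question. The chloromethane gives C6-Cl4 at 1.81 Å at the start of the path, against a C6-Cl4 distance of 2.26 Å at the transition state.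

The guess of 2.15 Å for C6-Cl4 is 0.11 Å shorter than the calculated value. The potential was trained to match ωB97M-V in def2-TZVPD.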